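`Fc1cc(F)cc([C:4]#[N+:9][S-:2])c1.CC(C)(C)[C:3]#[CH:8]`

Two bonds to make: C4-C8 forms and S2-C3 forms, and these new bonds join the two molecules at both ends. No drawn bond breaks outright. C4-N9 and C8-C3 stay in place, each a triple bond in the reactants and a ring bond in the product.

The first molecule is `Fc1cc(F)cc([C:4]#[N+:9][S-:2])c1`. Its reacting chain runs C4, N9, S2. C4 is triple-bonded to N9, and N9 is singly bonded to S2. The formal plus charge is on N9 and the formal minus charge on S2. C4 also carries a phenyl ring with two fluorine atoms, both meta to the carbon attached to C4.

The second molecule is tert-butylacetylene, `CC(C)(C)[C:3]#[CH:8]`. C3 carries the tert-butyl group: one quaternary carbon with three methyl groups on it. C8 is the terminal carbon of the triple bond and carries one hydrogen.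

The product is `CC(C)(C)[c:3]1[cH:8][c:4](-c2cc(F)cc(F)c2)[n:9][s:2]1`, an isothiazole: one five-membered ring of three carbons, one nitrogen and one sulfur, with the nitrogen and sulfur adjacent. Going round it from S2, the atoms are N9, C4, C8, C3, and back to S2. N9 and S2 remain bonded to each other, and as drawn the ring carries no formal charges. The difluorophenyl group stays on C4, whose ring neighbours are N9 and C8. The tert-butyl group stays on C3, whose ring neighbours are S2 and C8. C8 keeps its hydrogen and stands between the two substituted ring carbons.

As drawn, this reaction is a 1,3-dipolar cycloaddition of a nitrile sulfide to an alkyne; a card of that class is counted over 41 such reactions that we have computed ourselves, each with a path that joins its two ends; all of them are computed here along the path that bonds the substituted carbon of the alkyne to the sulfur end of the dipole, and pair a nitrile sulfide with a terminal alkyne; this reaction, of which the same holds, is not among them. At ωB97M-V/def2-TZVP//B3LYP-D3(BJ)/def2-SVP in the gas phase, all energies are electronic; a barrier counts from the separated molecules. The card's barriers have a median of 8.4 kcal/mol, which is the card's estimate for this reaction; eight of ten lie between 5.6 kcal/mol and 11.5 kcal/mol. As an estimate for a member left out, the median of the others has a mean absolute error of 1.9 kcal/mol; for 44% of the members it lies within two kcal/mol. For this reaction the calculation gives a barrier of 10.6 kcal/mol. That lies inside the span of the card's middle eight tenths. The estimate missed by 2.2 kcal/mol, too low; that is about as large as the card's mean error of 1.9 kcal/mol. At the saddle point, C4-C8 measures 2.16 Å to 2.36 Å in eight of ten of the card's reactions; the estimate, their median, is 2.24 Å, the calculated length 2.25 Å, 0.01 Å apart; S2-C3 measures 2.71 Å to 3.32 Å in eight of ten of the card's reactions; the estimate, their median, is 2.85 Å, the calculated length 2.95 Å, 0.10 Å apart. Of the two forming bonds, estimate and calculation have the same one as the longer: S2-C3. Judged by how far the bond changes have come, the transition state is early.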